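`CC[C:6](=[C:9]=N)[OH:5].O=[C:1]=[O:7]`

Six atoms make up the ring in which the bonds change at the saddle point: C1, C9, C6, O5, H5 and O7. The reactants are `CC[C:6]([OH:5])=[C:9]=N`, which carries a hydroxyl group on C6, and `O=C=O`; the labelled reaction is `CC[C:6](=[C:9]=N)[OH:5].O=[C:1]=[O:7]>>[H]/N=[C:9](\[C:1](=O)[OH:7])[C:6](CC)=[O:5]`. Reading the structures forward, C9 of the cumulated unit is joined to C1 of the small partner, and C1-C9 forms. The hydroxyl hydrogen H5 changes its oxygen: O5-H5 breaks and O7-H5 forms. Around the ring the remaining bonds adjust. C6-C9 drops to a single bond, C6-O5 rises to a double bond, and C1-O7 drops to a single bond. The product `[H]/N=[C:9](\[C:1](=O)[OH:7])[C:6](=[O:5])CC` thus holds a ketone at C6 and a carboxylic acid group at C1, both attached through C9, which keeps its double bond to nitrogen.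

How high is the barrier of this step, and how much does the number move when the same geometries are evaluated at another level? For what comes next, the level is B3LYP-D3(BJ)/def2-SVP in the gas phase and the energies are given in electronic energy, unless something else is named; a barrier is counted from the separated molecules. At the geometry's own level the calculation finds a barrier in electronic energy above the separated molecules at B3LYP-D3(BJ)/def2-SVP in the gas phase that comes to 9.9 kcal/mol. What does the dispersion term contribute to this number? A single point with that term left out yields a barrier in electronic energy above the separated molecules at B3LYP/def2-SVP//B3LYP-D3(BJ)/def2-SVP in the gas phase that comes to 14.2 kcal/mol. Stated as a shift, at B3LYP-D3(BJ)/def2-SVP, in electronic energy, the D3(BJ) dispersion term lowers the barrier, counted from the separated molecules, by 4.3 kcal/mol. The remaining level differs from the geometry's own in name on both sides of the slash, and its single points yield a barrier in electronic energy above the separated molecules at M06-2X/def2-TZVP//B3LYP-D3(BJ)/def2-SVP in the gas phase that comes to 19.8 kcal/mol. Which way does this shift go? In the computed comparison, set against B3LYP-D3(BJ)/def2-SVP, M06-2X/def2-TZVP//B3LYP-D3(BJ)/def2-SVP raises the barrier, counted from the separated molecules, by 9.9 kcal/mol, both in electronic energy in the gas phase.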